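`C[C:5]#[N+:4][CH2-:7].CC(C)(Br)[CH:2]=[O:1]>>CC(C)(Br)[C@@H:2]1[C:5](C)=[N:4][CH2:7][O:1]1`

`[CH:5]#[N+:4][CH2-:7].CC(C)(Br)[CH:2]=[O:1]>>CC(C)(Br)[C@@H:2]1[CH:5]=[N:4][CH2:7][O:1]1`

The pair shown is made of two reactions of a single class: each time, from left to right as drawn, a 1,3-dipolar cycloaddition of a nitrile ylide to a carbonyl group.

One group is changed between the two structures: the methyl member carries a methyl group on C5, and the hydrogen member carries a hydrogen atom there. On the left-hand side of each reaction stand two molecules. One is the nitrile ylide, a chain of C5, N4 and C7, with a triple bond between C5 and N4, a positive charge on N4 and a negative charge on the methylene end C7. The other, in both members, is an aldehyde: its carbonyl carbon C2, double-bonded to O1, is joined to a carbon that bears bromine and two methyl groups. On the right-hand side stands one molecule, with a five-membered ring and no formal charges. Two bonds form: C5-C2 and C7-O1. C2-O1 drops to a single bond. The carbon-nitrogen triple bond of the left-hand side is gone, and a carbon-nitrogen double bond stands in its place. The changed group sits directly on C5, an atom whose bonds change: on the left-hand side C5 ends the ylide chain, and on the right-hand side it is a ring carbon joined to C2 and double-bonded to N4.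

Either member's reaction energy is a difference between the separate, relaxed molecules of the two sides: right-hand side less left-hand side; the level B3LYP-D3(BJ)/def2-SVP and the gas phase are common to the four reaction energies; which member has the lower, that is the more negative, reaction energy is said only for differences above 1.0 kcal/mol; the four numbers rest on the structures optimised at B3LYP-D3(BJ)/def2-SVP, on which the harmonic frequencies are computed at the same level; the conditions behind a free energy are an ideal gas at 1 atm for each molecule, and 298.15 K; both reactions join two molecules into one; the entropy lost with the free motion of two molecules enters only the free energy, with a plus sign.

The methyl member has a reaction energy of -58.2 kcal/mol in electronic energy, the hydrogen member one of -56.7 kcal/mol; the methyl member's reaction energy is the lower of the two, by 1.5 kcal/mol.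

In free energy the reaction energy of the methyl member is -38.1 kcal/mol and that of the hydrogen member -37.3 kcal/mol; with a difference of 0.8 kcal/mol no lower member is named.

On paper, the hydrogen member's reaction forwards and the methyl member's backwards add up to an exchange, whose energy is the hydrogen member's reaction energy less the methyl member's.

From electronic energy to free energy, +20.1 kcal/mol is the shift of the methyl member's reaction energy and +19.4 kcal/mol that of the hydrogen member's; the difference reads +1.5 kcal/mol in electronic energy and +0.8 kcal/mol in free energy and so changes by 0.7 kcal/mol.

For 38 counted pairs from 39 reactions of the class, 0.6 kcal/mol is the median size of a difference's change, 19.7 kcal/mol that of a reaction energy's shift; in eight pairs out of ten the change is 0.8 kcal/mol or less; a lower member can be named in electronic energy in 26 pairs: in free energy the same member is lower in 20, the other in none, and the call is too close in 6; this pair was itself counted for the class.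

On a further pair from this class, estimate the difference in free energy by the one in electronic energy; eight times out of ten the two lie within 0.8 kcal/mol; in 20 of the 26 ranked pairs the lower member stays the same; for a single reaction energy the median shift is 19.7 kcal/mol: at least twice a difference's 0.6 kcal/mol; whether the harmonic treatment is right in itself, these counts do not say.

The rule, applied to this pair, misses by 0.7 kcal/mol, within the 0.8 kcal/mol allowed; the methyl member lies lower in electronic energy, while in free energy no lower member can be named.

How often such an estimate holds was counted on some computed cases of the class; for further cases it may hold less often.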